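How near can someone get to the barrier and the transition state of this reaction from the structures alone?

Begin with what the forecaster had to work with. The forecaster saw the structures, the bonds that change, the level and the medium, and it saw nothing of the calculation's numbers. The reaction in front of it is `C[C:3](C)=[S+:8][O-:4].C[C:2]#[C:1]c1cccnc1>>C[C:3]1(C)[S:8][O:4][C:2](C)=[C:1]1c1cccnc1`. The step drawn here, read from left to right, is a 1,3-dipolar cycloaddition of a sulfine (a thiocarbonyl oxide) to an alkyne. Partner A is `C[C:3](C)=[S+:8][O-:4]`, which bears C3, O4 and S8, and partner B is `C[C:2]#[C:1]c1cccnc1`, which bears C1 and C2.

Read the drawing atom by atom. C3 bears two methyl groups and a double bond to S8, and S8 bears O4. C1 bears the pyridyl ring, C2 bears a methyl group, and a triple bond joins the two. C3-C1 and O4-C2 are the two bonds that form, and the drawn product holds a five-membered ring of C3, S8, O4, C2 and C1.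

From these structures the forecaster reasoned that the two methyl groups should encumber the approach to C3. The forecaster expected O4 to reach toward the methyl-bearing C2 as the electron-rich end of the dipole. The forecaster judged that the pyridyl ring should stabilise the partly bonded C1. It expected C3-C1 to be the longer of the two forming bonds and O4-C2 the shorter.

For the height of the step, the forecaster argued that an alkyne should be a poorer dipolarophile than an alkene. The forecaster thought that the pyridyl group should activate only mildly and that the dipole should be loaded by its methyl groups. The forecaster inferred a value for the barrier from these points. The forecaster reasoned that the product should be strongly stabilised and the forming bonds still long at the saddle point, so the transition state should be central on the path.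

Now the calculation, beginning with the energies. The level is ωB97M-V/def2-TZVP//B3LYP-D3(BJ)/def2-SVP in the gas phase and the energies are given in electronic energy, unless something else is named; a barrier is counted from the complex of the two partners. The step as a whole comes with a reaction energy of -38.8 kcal/mol in electronic energy between the minima at the two ends of the path at ωB97M-V/def2-TZVP//B3LYP-D3(BJ)/def2-SVP in the gas phase. For the climb itself the computed value is a 31.1 kcal/mol barrier in electronic energy above the complex of the two partners at ωB97M-V/def2-TZVP//B3LYP-D3(BJ)/def2-SVP in the gas phase. The blind forecast of 26.0 kcal/mol for the barrier in electronic energy above the complex of the two partners at ωB97M-V/def2-TZVP//B3LYP-D3(BJ)/def2-SVP in the gas phase was 5.1 kcal/mol too low.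

The saddle point has a single imaginary frequency of 425i cm-1. The path runs in one stage.

Next comes the carbon-carbon bond that forms. The optimised structures have C3-C1 measuring 1.53 Å at the product end of the path and C3-C1 measuring 2.39 Å at the transition state. The forecast of 2.30 Å for C3-C1 was 0.09 Å too short, which counts as a hit.

Then the carbon-oxygen bond, with O4-C2 measuring 1.36 Å at the product end of the path and O4-C2 measuring 1.98 Å at the transition state on the computed path. The forecast of 2.05 Å for O4-C2 was 0.07 Å too long, which counts as a hit.

Now the look of the transition state. The bond orders are of Wiberg's kind, in the IAO basis and the charges are IAO charges, at B3LYP-D3(BJ)/def2-SVP. The bonds already present in the partners show a C3-S8 bond order of 1.31 at the transition state, a C1-C2 bond order of 2.32 and an S8-O4 bond order of 1.10. On the frontier orbitals, the gap from the HOMO of partner B to the LUMO of partner A at B3LYP-D3(BJ)/def2-SVP, 4.8 eV, is smaller than the gap from the HOMO of partner A to the LUMO of partner B at B3LYP-D3(BJ)/def2-SVP, 5.2 eV. At the saddle point the two partners carry a net charge of 0.02 e on partner A at the transition state and a net charge of -0.02 e on partner B at the transition state. The motion across the saddle point divides like this: C3-C1 makes up 44% of the stretching of the two forming bonds in the imaginary mode, and O4-C2 makes up 56% of the stretching of the two forming bonds in the imaginary mode. The new bonds themselves show a C3-C1 bond order of 0.27 at the transition state and an O4-C2 bond order of 0.37. Put as progress, C3-C1 has made 28% of its change in bond order, and O4-C2 has made 35% of its change in bond order. The two forming bonds have made 31% of their change in bond order on average. The blind forecast that the transition state would be central does not hold: the saddle point is early.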